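Bonds to make and break, read by their atom labels off `C=C1[CH-:3][C:6](=[CH2:7])[N+:5]1(C)C>>C=C([CH:3]=[C:6]=[CH2:7])[N:5](C)C`. This step is classed by the bonds that change in it: a carbon-nitrogen bond breaks and a carbon-carbon single bond becomes a double bond; the other members are steps that start from one molecule, taken from a public data set and computed anew, that share this pattern. The class takes in which changing bonds share an atom and leaves out all else in a structure; in size the members go up to 10 non-hydrogen atoms. N5-C6 breaks and C3-C6 rises to a double bond. The reactant is a four-membered ring of N5, C6, C3 and one unlabelled carbon, and it carries two formal charges that cancel: plus on N5, minus on C3. N5 bears two methyl groups besides its two ring bonds. C3 bears one hydrogen. Each of its two ring neighbours carries an exocyclic methylene on a double bond: C7 on C6, and an unlabelled methylene end on the other carbon. C6 bears no hydrogen. The product is an open chain with both formal charges gone. What is new in it is the allene unit, with C6 double-bonded to both C3 and C7 and bearing nothing else. N5 is now a neutral amine nitrogen with three single bonds, and C3 bears no charge. On geometries from B3LYP-D3(BJ)/def2-SVP throughout: electronic energies in the gas phase, with barriers from the minimum at the reactant end of the path. At M06-2X/def2-TZVP this step's barrier is 13.6 kcal/mol, at ωB97M-V/def2-TZVP 12.3 kcal/mol: a move by -1.3 kcal/mol. Among the 87 steps of its class computed alike the median move is -0.9 kcal/mol; between -1.5 kcal/mol and -0.3 kcal/mol lie eight of ten: this step lies inside that span. The rule to carry over to a next step of this class computed alike: barrier at M06-2X/def2-TZVP plus the class's median gives the barrier at ωB97M-V/def2-TZVP, within 0.6 kcal/mol for eight of ten or more of the steps counted. Two distances for this step: 1.3 kcal/mol between its barriers at M06-2X/def2-TZVP and at ωB97M-V/def2-TZVP as they stand, 0.4 kcal/mol once the median is added (12.7 kcal/mol): the latter is within the allowance. The 87 steps counted include this step.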